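`[Rh+2:2]<-1<-2<-3<-4(<-[n:3]5ccccc5-c5ccc(O)c([cH:5]5)O)(<-[c]5([c]4(C)[c-]1(C)[c]2([c]53C)C)C)[O:4]C(C(C)(C)C)=[O:1]`

Around Rh2 sit the pyridine nitrogen N3, the carboxylate oxygen O4 and a methyl-studded carbocycle held side-on: `[Rh+2:2]<-1<-2<-3<-4(<-[n:3]5ccccc5-c5ccc(O)c([cH:5]5)O)(<-[c]5([c]4(C)[c-]1(C)[c]2([c]53C)C)C)[O:4]C(C(C)(C)C)=[O:1]>>[Rh+2:2]<-1<-2<-3<-4<-5(<-[c-]6(C)[c]4([c]1([c]2([c]63C)C)C)C)([c:5]1c(O)c(ccc1-c1cccc[n:3]15)O)<-[O:4]=C([OH:1])C(C)(C)C` In the starting complex Rh2 holds pentamethylcyclopentadienyl and pivalate. The neural network potential OrbMol v2 provided both geometries and energies. Though it is not drawn, at the start C5 is in contact with Rh2. On the aryl ring, C5 lies between the carbon carrying the pyridine and a carbon carrying a hydroxyl group. As drawn, Rh2-C5 and H5-O1 form, and C5-H5 breaks. What happens here is a metalation of an aromatic carbon by rhodium, with the proton passed to a bound carboxylate. At the end, pivalic acid stays on Rh2 through O4, and a metallacycle joins Rh2, N3 and C5.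

The forecast had the drawing, the type of step and a note on the start, and no number. It took the metal for a cationic half-sandwich centre with an electron-rich ring, and it read the pyridine as an anchor holding C5 against Rh2 while the free, basic O1 aimed at H5; with the costly opening of a chelate already paid for in this reference minimum, it looked for a modest barrier. It judged that the tert-butyl group made the carboxylate slightly more basic at little cost in strain, pointing away from the aryl ring, and that the hydroxyl beside C5 made the bond to H5 more acidic and steadied negative charge on C5, at the price of mild crowding. For the end it weighed a strong bond from metal to aryl carbon inside the new metallacycle against a neutral acid holding more weakly than the carboxylate had, and, the starting contact being itself not very stable, it settled on a moderately downhill step. At the transition state it pictured the metal-carbon bond nearly formed and the proton roughly midway, as in a concerted, base-assisted transfer.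

OrbMol v2 imitates ωB97M-V/def2-TZVPD, and a small network trained at that level on like steps corrected its electronic energies. The complex carries one positive charge overall, and no counterion was included. The zero is the first minimum, in gas-phase electronic energy. The calculation yields a barrier that comes to 4.9 kcal/mol. The barrier comes from a single starting conformer. For the barrier the forecast stood at 9.0 kcal/mol, 4.1 kcal/mol too high. Opening the carboxylate chelate comes before this step and is not in the barrier. Zero-point energy is left out of the electronic energies, while a hydrogen moves in this step. The second minimum sits 10.6 kcal/mol below the first, and the profile sets an activation barrier of 15.5 kcal/mol for the way back. The forecast of -7.0 kcal/mol for end minus start came out 3.6 kcal/mol too high.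

Of the bonds that survive the step, Rh2-N3 goes from 2.11 Å in the first minimum to 2.10 Å at the transition state and to 2.10 Å in the second minimum, and Rh2-O4 measures 2.09 Å at the saddle point, against 2.04 Å in the first minimum and 2.17 Å in the second minimum. The angle N3-Rh2-C5 moves from 76° in the transition structure to 78° in the second minimum. The bonds that change complete the picture. H5-O1 goes from 1.34 Å at the saddle point to 0.98 Å in the second minimum, and the angle C5-H5-O1 measures 166° in the transition structure. Rh2-C5 goes from 2.61 Å in the first minimum to 2.21 Å at the saddle and to 2.04 Å in the second minimum. The guess for Rh2-C5 at the transition state, 2.20 Å, proved 0.01 Å too short. C5-H5 runs from 1.10 Å in the first minimum to 1.31 Å in the transition state. The guess for C5-H5 at the saddle, 1.35 Å, ended up 0.04 Å too long.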